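Which bonds have to be made, and which broken, in `[CH:4]#[N+:2][NH-:3].c1cncc([C:9]#[CH:6])c1>>c1cncc(-[c:9]2[nH:3][n:2][cH:4][cH:6]2)c1`? Two bonds form, C4-C6 and N3-C9, and every pair of atoms bonded on the left is still bonded on the right. As drawn, from left to right, this step is a 1,3-dipolar cycloaddition of a nitrile imine to an alkyne.

What do you have on the left? One molecule is the nitrile imine: C4 carries one hydrogen and a triple bond to N2, N2 bears the positive formal charge, and N3, single-bonded to N2, bears the negative formal charge and one hydrogen. The other is a pyridine with an alkyne on the ring carbon meta to the ring nitrogen: C9 is the alkyne carbon attached to that ring, and C6, its partner in the triple bond, is the terminal carbon with one hydrogen.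

And on the right? You have one molecule, a pyrazole, which is a ring of five atoms, linked to the pyridine ring. In the pyrazole, C9 bears the pyridine ring, N3 bears a hydrogen, and C4 and C6 bear one hydrogen each. The formal charges on N2 and N3 are gone, and C4-N2 and C6-C9, triple on the left, are drawn as ring bonds.

All energies are electronic energies in the gas phase; a reaction energy is the difference between the separate, relaxed molecules of the two sides; the geometries come from B3LYP-D3(BJ)/def2-SVP and stay the same at both levels. This step's reaction energy is -105.1 kcal/mol at B3LYP/def2-SVP and -110.3 kcal/mol at B3LYP-D3(BJ)/def2-SVP; the shift is -5.2 kcal/mol. Within the class, over 384 counted steps, the shift has its median at -7.7 kcal/mol; -9.7 kcal/mol to -5.3 kcal/mol holds eight of ten; this step, one of those counted, lies over that span. For a further step in this class, the class's rule gives that step's reaction energy at B3LYP-D3(BJ)/def2-SVP as the one at B3LYP/def2-SVP less 7.7 kcal/mol, allowing 2.4 kcal/mol (how far that span reaches from its median); what the margin covers is the shift's spread among the counted steps, not the error of either level. For this step the rule yields -105.1 kcal/mol less 7.7 kcal/mol, that is -112.8 kcal/mol, where B3LYP-D3(BJ)/def2-SVP gives -110.3 kcal/mol; the difference, 2.5 kcal/mol, is outside the margin.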